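Look at the ring in `C[N:7]1[N:2]=[C:3]=[CH:5][C:8]1=[CH2:6]` with me. You see a five-membered ring holding two neighbouring nitrogens, N7 and N2. N7 carries a methyl group and is joined to C8, and C8 bears the methylene end C6 outside the ring. On the other side N2 is doubly bonded to C3, which is doubly bonded again to C5, the ring carbon with one hydrogen, and C5 closes the ring back to C8.

Now look at the product, `C[N:7]=[N+:2]=[C-:3][CH:5]=[C:8]=[CH2:6]`. What has happened? The ring is gone and a chain is left. Only one bond is cut, N7-C8 breaks, and no new bond is made. In the drawing C5-C3 drops to a single bond, while N7-N2 and C8-C5 rise to double bonds, so C8 now sits in the middle of two cumulated double bonds. N2 is drawn with a positive formal charge and C3 with a negative one.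

The saddle point and the minima on both sides of it were optimised at B3LYP-D3(BJ)/def2-SVP; the other levels are single points on those geometries. How high is the climb for opening this ring, and how does the answer differ from level to level? Before any energy you need the convention: what follows is electronic energy at B3LYP-D3(BJ)/def2-SVP in the gas phase wherever nothing else is named, with each barrier counted from the minimum at the reactant end of the path.

Take the shifts before the barriers themselves. Keeping the basis set and leaving the dispersion term aside, going from B3LYP-D3(BJ)/def2-SVP to B3LYP/def2-SVP//B3LYP-D3(BJ)/def2-SVP, in electronic energy in the gas phase, moves the barrier, counted from the minimum at the reactant end of the path, by 0.2 kcal/mol, which counts as about the same. And with the other level of the set? There, going from B3LYP-D3(BJ)/def2-SVP to M06-2X/def2-TZVP//B3LYP-D3(BJ)/def2-SVP, in electronic energy in the gas phase, moves the barrier, counted from the minimum at the reactant end of the path, by 0.7 kcal/mol, which counts as about the same.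

Now the barriers, in the same order of levels. The geometry's own level yields a barrier in electronic energy above the minimum at the reactant end of the path at B3LYP-D3(BJ)/def2-SVP in the gas phase that comes to 30.7 kcal/mol. The second entry is a barrier in electronic energy above the minimum at the reactant end of the path at B3LYP/def2-SVP//B3LYP-D3(BJ)/def2-SVP in the gas phase that comes to 30.5 kcal/mol. The third is a barrier in electronic energy above the minimum at the reactant end of the path at M06-2X/def2-TZVP//B3LYP-D3(BJ)/def2-SVP in the gas phase that comes to 31.4 kcal/mol.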